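The drawn reaction comes first: `COC(=O)[N-:2][N+:7](C)=[CH2:9].N#CC[C:6]#[CH:1]>>COC(=O)[N:2]1[N:7](C)[CH2:9][CH:1]=[C:6]1CC#N`. In the first reactant, `[CH2:9]=[N+:7](C)[N-:2]C(=O)OC`, N2 bears the ester group, N7 bears a methyl group, and the methylene end C9 is bonded to N7. In the alkyne `[CH:1]#[C:6]CC#N`, C1 is the terminal carbon and C6 carries the cyanomethyl group. The 3-chlorophenyl member has `[CH:1]#[C:6]c1cccc(Cl)c1` in its place, with the aryl group on C6. C9-C1 and N2-C6 form in the same step. The product `COC(=O)[N:2]1[C:6](CC#N)=[CH:1][CH2:9][N:7]1C` has a five-membered ring. The one change in the pair is the group on C6, an atom that gains a bond.

The forecaster reasoned that a 3-chlorophenyl group on C6 would be conjugated with the triple bond and would lower the empty orbital of the alkyne. It reasoned that this group would also delocalise whatever charge builds up at C6. The forecaster judged that the methylene of the cyanomethyl group would break that conjugation. It expected the nitrile to lower the empty orbital only slightly. The forecaster expected the 3-chlorophenyl member to have the lower barrier, and it guessed a gap in that member's favour.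

Here the level is ωB97M-V/def2-TZVP//B3LYP-D3(BJ)/def2-SVP in the gas phase, energies are told in electronic energy and a barrier is measured from the separated molecules, save where something else is named. On the order of the two barriers, the blind forecast that the 3-chlorophenyl member would have the lower barrier does not hold: the barrier in electronic energy above the separated molecules at ωB97M-V/def2-TZVP//B3LYP-D3(BJ)/def2-SVP in the gas phase for the cyanomethyl member, 5.1 kcal/mol, is lower than that for the 3-chlorophenyl member, 6.4 kcal/mol. The blind forecast of 2.0 kcal/mol for the gap by which the 3-chlorophenyl member would lie below the other, both barriers taken in electronic energy above the separated molecules at ωB97M-V/def2-TZVP//B3LYP-D3(BJ)/def2-SVP in the gas phase, came out 3.3 kcal/mol too large. Read from one member to the other, the barrier in electronic energy above the separated molecules at ωB97M-V/def2-TZVP//B3LYP-D3(BJ)/def2-SVP in the gas phase of the 3-chlorophenyl member lies 1.3 kcal/mol above that of the cyanomethyl member.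

For the two transition states, bond orders are Wiberg bond orders in the IAO basis, at B3LYP-D3(BJ)/def2-SVP. The transition state is early in both members. The bond to ask about next is N2-C6, which closes on the carbon that carries the varied group. The share of its change in bond order that N2-C6 has made at the transition state of the 3-chlorophenyl member, 15%, is smaller than that at the transition state of the cyanomethyl member, 21%. At the other end of the alkyne stands C9-C1: C9-C1 stands at 29% of its change in bond order at the transition state of the cyanomethyl member, and C9-C1 stands at 34% of its change in bond order at the transition state of the 3-chlorophenyl member. Within the aryl case, at the transition state of the 3-chlorophenyl member, N2-C6 is less advanced than C9-C1. Both bonds at once can be viewed through their mean: the mean share of their change in bond order that the two forming bonds have made at the transition state of the cyanomethyl member, 25%, and that at the transition state of the 3-chlorophenyl member, 24%, are about the same. As for how evenly the two bonds change, the synchronicity at the transition state of the 3-chlorophenyl member, 0.61, is smaller than that at the transition state of the cyanomethyl member, 0.85.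

Where the step ends, the reaction energy in electronic energy between the separate, relaxed molecules of the two sides at ωB97M-V/def2-TZVP//B3LYP-D3(BJ)/def2-SVP in the gas phase for the cyanomethyl member, -71.0 kcal/mol, is lower than that for the 3-chlorophenyl member, -65.7 kcal/mol. The barrier in electronic energy above the separated molecules at B3LYP-D3(BJ)/def2-SVP in the gas phase for the cyanomethyl member, -0.5 kcal/mol, and that for the 3-chlorophenyl member, -1.0 kcal/mol, are about the same.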